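Which bonds change in the step `c1(ccc(cc1F)-c1cc(ccc1)OC)NC(=O)C1[C@H](O)CCC=1[C@@](OCC(F)(F)F)([O-:2])[NH2+:6]CCC.[nH:10]1[c:4](cccc1)=[O:7]>>C(C1[C@@H](CCC=1[C@]([OH:2])(OCC(F)(F)F)[NH:6]CCC)O)(Nc1c(cc(cc1)-c1cc(OC)ccc1)F)=O.c1ccc[n:10][c:4]1[OH:7]`, and how high is its barrier?

In the substrate, N6 carries a formal positive charge, the propyl group and two hydrogens, one of them H6. It is joined to a tetrahedral carbon that also bears O2 with its formal negative charge. The same carbon bears the trifluoroethoxy group and a five-membered ring. In the pyridone, N10 carries H10 and is bonded to C4, and C4 carries O7 as a carbonyl oxygen.

Two bonds form, O2-H10 and H6-O7, and two break, N6-H6 and N10-H10. Each reactant therefore loses a hydrogen from nitrogen and gains one on oxygen. In the products N6 is a neutral amine nitrogen, O2 is a hydroxyl oxygen, and O7-C4 drops to a single bond. In kind, the step is a proton relay by way of 2-pyridone which converts a zwitterionic tetrahedral adduct into the neutral form.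

From the structures the forecaster reasoned that removing the two separated charges should release a lot of energy. It expected a low barrier on that account. It also expected H10 to move toward O2 first, since that transfer should quench the strongest charge. The forecaster reasoned that N10-H10 should be substantially elongated at the transition state. N6-H6 should be only modestly stretched there, since H6 should move second.

Now the geometry. The two breaking bonds show an N6-H6 distance of 1.05 Å at the path's reactant end and an N10-H10 distance of 1.05 Å at the reactant end of the path. The four bonds that form and break then appear as O2-H10 at 1.15 Å and H6-O7 at 1.48 Å and N6-H6 at 1.11 Å and N10-H10 at 1.34 Å at the saddle point. The forecast of 1.25 Å for N10-H10 lay 0.09 Å too short. The forecast of 1.12 Å for N6-H6 turned out 0.01 Å too long.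

Bond orders are Wiberg's, from GFN2-xTB. The forming bonds show a bond order of 0.50 for O2-H10 at the saddle point and a bond order of 0.20 for H6-O7. The breaking bonds show a bond order of 0.69 for N6-H6 and a bond order of 0.37 for N10-H10. The carbon-oxygen bond of the pyridone shows a bond order of 1.37 for O7-C4.

There remains the question of how high the barrier is. Barriers count from the minimum on the reactant side, in gas-phase electronic energy, unless noted; at the reactant end the molecules lie together as a single complex. Both geometries and energies rest on a neural network potential, OrbMol v2. This step has a 4.2 kcal/mol barrier. The blind guess of 3.0 kcal/mol for the barrier ended up 1.2 kcal/mol too low. For the overall change, the computation yields a -2.8 kcal/mol reaction energy, between the path's two minima, where the products lie together as one complex. At this level, and between those minima, the step releases less energy than the forecaster expected. The path started from a single starting conformer. The potential imitates ωB97M-V in def2-TZVPD. The energy of the saddle point was lowered by three tenths of a kcal/mol, a shift fitted to DFT on like steps.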